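`[OH+]=C([C:9](Cl)=[CH2:5])/[CH:3]=[CH:7]/F`

Chlorine sits on C9 and fluorine on C7 in the reaction as drawn: `[OH+]=C([C:9](Cl)=[CH2:5])/[CH:3]=[CH:7]/F>>OC1=[CH:3][C@H:7](F)[CH2:5][C+:9]1Cl`.

As drawn, from left to right, this step is a Nazarov cyclisation.

What is the reactant? It is an open chain of five carbons with no ring anywhere, and it is a cation. C5 is a terminal methylene group, doubly bonded to C9. C9 bears the chlorine and no hydrogen. The middle carbon of the chain has no label; it is joined by a double bond to an oxygen that carries one hydrogen. On its other side stands C3, with one hydrogen, doubly bonded to C7. C7 bears one hydrogen and the fluorine, and across the C3-C7 double bond the fluorine and the middle carbon are drawn trans.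

Where does the positive charge stand as drawn? On the oxygen, which is the one charged atom of the reactant.

Which atoms meet? The two ends of the chain, C5 and C7. C5 brings its two hydrogens, and C7 brings its hydrogen and the fluorine. The new bond is C5-C7, and it is the one bond that forms in this step.

What becomes of the two carbon-carbon double bonds of the chain? C5-C9 drops to a single bond. C3-C7 drops to a single bond.

What is new in the product? A ring of five carbons closes. C7 is now a stereocentre bearing hydrogen and fluorine, C5 is a ring methylene group, and C9 bears the chlorine and the formal positive charge. The oxygen is a neutral hydroxyl group, on a carbon doubly bonded to C3.

Both barriers count from the reactant at its lowest located minimum, at B3LYP-D3(BJ)/def2-SVP in the gas phase, with geometries and harmonic frequencies of that level; in this class one molecule passes through the saddle point. Vibrations keep half a quantum each even at absolute zero: the zero-point energy; its change on the way to the saddle point goes into the barrier. In electronic energy 21.7 kcal/mol, with zero-point energy 21.3 kcal/mol: this reaction's correction comes to -0.4 kcal/mol. In the 133 reactions counted for this class the median correction is -0.8 kcal/mol, four in five from -1.0 kcal/mol to -0.5 kcal/mol. What to try on a further reaction of the class: take off 0.8 kcal/mol, allow a margin of 0.3 kcal/mol; at least four cases in five stayed inside that. Here: 20.9 kcal/mol with the median correction, 21.3 kcal/mol by the calculation: 0.4 kcal/mol apart, outside the margin.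

How often such an estimate holds was counted on some computed cases of the class; for further cases it may hold less often.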